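`FC(F)(F)[C:8]#[N+:2][O-:3].N#CC/[N:7]=[CH:5]/c1ccccc1`

Before any numbers, I look at what is drawn. One partner is a nitrile oxide, a chain of C8, N2 and O3, and C8 carries the group we are changing. The other partner is an imine: N7 carries a cyanomethyl group, and C5 carries a phenyl ring and one hydrogen. The trifluoromethyl reaction as drawn is `FC(F)(F)[C:8]#[N+:2][O-:3].N#CC/[N:7]=[CH:5]/c1ccccc1>>N#CC[N:7]1[C:8](C(F)(F)F)=[N:2][O:3][C@@H:5]1c1ccccc1`. The chloro reaction is the same drawing with a chlorine on C8: `Cl[C:8]#[N+:2][O-:3].N#CC/[N:7]=[CH:5]/c1ccccc1>>N#CC[N:7]1[C:8](Cl)=[N:2][O:3][C@H:5]1c1ccccc1`.

Tracing the atoms across the arrow, I find two new bonds, C8-N7 and O3-C5. N7-C5 drops to a single bond, and C8-N2 ends as a double bond. The product carries a five-membered ring. The imine partner is the same molecule in both drawings. The one change sits directly on C8, an atom that gains a bond in this step. N2 stands between C8 and O3.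

What does swapping one group for the other do to the barrier? Does the difference show at C8-N7, right beside the group, or at O3-C5, at the other end of the ring? And do the two new bonds keep the same balance?

For the energies, barriers are counted from the separated molecules; unless something else is named they are given in electronic energy, in the gas phase, at ωB97M-V/def2-TZVP//B3LYP-D3(BJ)/def2-SVP. On the barrier itself, going from the trifluoromethyl member to the chloro member lowers the barrier in electronic energy above the separated molecules at ωB97M-V/def2-TZVP//B3LYP-D3(BJ)/def2-SVP in the gas phase by 3.9 kcal/mol, from 10.7 kcal/mol to 6.8 kcal/mol.

Now to the two transition states, one beside the other. In the calculation, at the carbon that carries the group, C8-N7 at the transition state of the chloro member, 2.06 Å, is longer than that bond at the transition state of the trifluoromethyl member, 1.96 Å. Then to the other end of the ring, where in the optimised structures O3-C5 at the transition state of the trifluoromethyl member, 2.70 Å, is longer than that bond at the transition state of the chloro member, 2.48 Å.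

How far have the new bonds come? Bond orders are Wiberg bond orders in the IAO basis, at B3LYP-D3(BJ)/def2-SVP. Counted this way, the mean share of their change in bond order that the two forming bonds have made at the transition state of the trifluoromethyl member, 22%, and that at the transition state of the chloro member, 21%, are about the same. On the path as a whole, the transition state is early in both members.

Which of the two new bonds has come further in the trifluoromethyl member? At the transition state of the trifluoromethyl member, O3-C5 is less advanced than C8-N7. How evenly do the bonds change in the two reactions? The synchronicity at the transition state of the trifluoromethyl member, 0.54, is smaller than that at the transition state of the chloro member, 0.70.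

Once the ring is closed, the calculation finds that the reaction energy in electronic energy between the separate, relaxed molecules of the two sides at ωB97M-V/def2-TZVP//B3LYP-D3(BJ)/def2-SVP in the gas phase for the chloro member, -50.7 kcal/mol, is lower than that for the trifluoromethyl member, -45.2 kcal/mol. For one more pair of barrier figures, the barrier in electronic energy above the separated molecules at B3LYP-D3(BJ)/def2-SVP in the gas phase for the trifluoromethyl member, 4.3 kcal/mol, is higher than that for the chloro member, 1.8 kcal/mol.

Does the O3-C5 distance at the transition state go along with the barrier here?

In this pair the lower barrier in electronic energy above the separated molecules at ωB97M-V/def2-TZVP//B3LYP-D3(BJ)/def2-SVP in the gas phase goes with the shorter O3-C5 distance at the transition state.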